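Groups on the reacting atoms first, read straight off the drawing: `C[C:3](C)=[S+:9][O-:7].COC(=O)[C:1](OC(C)=O)=[CH2:6]>>COC(=O)[C@:1]1(OC(C)=O)[C:3](C)(C)[S:9][O:7][CH2:6]1`. As drawn, from left to right, this step is a 1,3-dipolar cycloaddition of a sulfine (a thiocarbonyl oxide) to an alkene.

The sulfine is a chain of three atoms: C3, S9, O7. C3 carries two methyl groups and has a double bond to S9. S9 bears the formal positive charge and has no substituent of its own. O7 sits at the end of the chain and bears the formal negative charge. The reacting carbon of this molecule therefore has no hydrogen on it; the only hydrogens are those of the methyl groups.

The alkene has a double bond between C1 and C6. C6 is a bare methylene end with two hydrogens. C1 carries both substituents: a methyl ester, attached through its carbonyl carbon, and an acetoxy group, attached through its oxygen. That oxygen is a separate atom from O7 and stands outside the bonds that change.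

Two bonds form. C3-C1 joins the carbon with the two methyl groups to the carbon with the ester and acetoxy groups. O7-C6 joins the oxygen end of the sulfine to the methylene end of the alkene. C3-S9 drops to a single bond, and C1-C6 drops to a single bond. S9-O7 is drawn as a single bond on both sides of the arrow.

New in the product is a ring running through C1, C3, S9, O7 and C6, with no formal charges left. C1 now bears the ester group, the acetoxy group and two ring bonds, and it is drawn as a stereocentre.

The geometries come from B3LYP-D3(BJ)/def2-SVP; the barriers, electronic energies in the gas phase, count from the separated molecules. The barrier of this step: 18.7 kcal/mol at B3LYP/def2-SVP; 7.4 kcal/mol at B3LYP-D3(BJ)/def2-SVP; the move, -11.3 kcal/mol. The class's own record, 423 steps computed alike: a median move of -10.3 kcal/mol, eight of ten from -12.4 kcal/mol to -8.1 kcal/mol: this step lies inside that span. A next step of this class computed alike: its barrier at B3LYP/def2-SVP plus the class's median, give or take 2.2 kcal/mol, is what to expect at B3LYP-D3(BJ)/def2-SVP: it held in eight of ten or more of these steps. Tried on this step: 8.4 kcal/mol expected, 7.4 kcal/mol found at B3LYP-D3(BJ)/def2-SVP: off by 1.0 kcal/mol, inside the allowance. Oxidised sulfur needs a larger basis than def2-SVP. With the geometries unchanged, a better level, ωB97M-V/def2-TZVP, gives this step a barrier of 19.7 kcal/mol.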